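Look at what sits on the reacting atoms in `[CH:6]#[N+:3][CH2-:7].CC[C:8]#[C:9]C>>CC[C:8]1=[C:9](C)[CH:6]=[N:3][CH2:7]1`. The first partner, `[CH:6]#[N+:3][CH2-:7]`, is a nitrile ylide with no substituent on its frame: C6 carries one hydrogen and a triple bond to N3, N3 carries the formal plus charge, and C7 is a methylene end with the formal minus charge. The second partner, `C[C:9]#[C:8]CC`, is an internal alkyne: C8 bears an ethyl group, C9 bears a methyl group, and the triple bond joins the two. What does that give you? A chain of three atoms, C6, N3 and C7, with a carbon at each end, and a chain of two carbons, C8 and C9.

Which ends meet? The alkyne has two different ends, so two orientations can be drawn. The product as drawn, `CC[C:8]1=[C:9](C)[CH:6]=[N:3][CH2:7]1`, tells you which one this step takes: C6-C9 forms and C7-C8 forms. That puts the ethyl-bearing C8 beside the ring methylene C7, and the methyl-bearing C9 beside C6, which keeps its one hydrogen. Count round the product and you find five ring atoms: C8, C9, C6, N3 and C7.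

What becomes of the multiple bonds? C9-C8 is triple in the alkyne and double in the product, and the carbon-nitrogen triple bond of the ylide appears as a carbon-nitrogen double bond in the ring. The formal charges on N3 and C7 are gone from the drawn product. Two bonds form in the same step, no atom leaves, and every atom of both partners ends up in the one cyclic product. So how high is the pass to that ring?

Each number in a solvent rests on single points at the gas-phase geometries, in electronic energy at B3LYP-D3(BJ)/def2-SVP, and is set against the gas phase; the barrier is counted from the complex of the two partners; up to 0.5 kcal/mol counts as about the same. For this step the calculation finds a barrier of 13.6 kcal/mol in the gas phase. For acetonitrile, the conductor-like model raises the barrier by 1.6 kcal/mol; SMD raises it by 1.4 kcal/mol. For toluene, the conductor-like model raises the barrier by 0.9 kcal/mol; SMD raises it by 0.7 kcal/mol. Acetonitrile leaves the barrier 0.7 kcal/mol above where toluene leaves it, both in the conductor-like model. By charge is meant the IAO charge. The labelled atoms are C6, N3 and C7 of the ylide and C8 and C9 of the alkyne, and at them C6-C9 and C7-C8 form and C9-C8 goes from triple to double as drawn. The labelled atoms bear 0.12 e less charge, whatever its sign, at the transition state than at the reactant end of the path. Take 100 steps computed alike whose labelled atoms bear over 0.10 e less charge, signs aside, at the transition state: acetonitrile in the conductor-like model lowers the barrier in 31 of them, leaves it about the same in 37 and raises it in 32; this step is among the 32 with the higher barrier; in SMD acetonitrile raises this step's barrier.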